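What could the forecaster see, and what was hidden? On view were the two reactants, `[H]/N=[CH:5]/C` and `[H]/N=[C:2](\C)[NH2:7]`, the two products, `[H]/N=[C:5](C)\[C:2](C)=N\[H]` and `[NH3:7]`, and the four bonds that change. C2-C5 forms and N7-H5 forms. C5-H5 breaks and C2-N7 breaks. Read off the drawings, C5 is the imine carbon that carries H5, C2 is the carbon that carries the amino nitrogen N7, and N7 with H5 makes up the ammonia on the product side. Hidden was every number: every length at the saddle point, every bond order, every energy.

How high a barrier would one guess from that alone? The forecaster reasoned that four bonds would have to change within a ring of four atoms, with nothing at hand to relay the hydrogen. It thought that the bond from the trigonal carbon to hydrogen should be costly to break. It thought as well that the bond from the amidine carbon to the amino nitrogen would gain from conjugation that should be given up on leaving. The forecaster judged that the lone pair on the nitrogen could take up the hydrogen and that the amidine carbon could accept attack, and it expected this to help only in part. The barrier was therefore expected to be very high.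

What of the geometry? The forecaster expected the bond to the leaving nitrogen to be clearly stretched but not broken. The hydrogen should sit between carbon and nitrogen, and the forecaster thought that it would lie somewhat closer to the nitrogen. The forecaster assumed that all four changes would be about equally done and that the energy change would be mild, so it expected a central transition state.

The RGD1 data set gives the saddle point and the energies: electronic energies at B3LYP-D3/TZVP in the gas phase, each side as the set optimised it, each molecule on its own. Ours, on the set's geometries, are the bond orders (Wiberg, IAO basis) and the IAO charges, at B3LYP-D3(BJ)/def2-SVP. The set assigned the saddle point to this reaction with a trained classifier, and it reports no path followed from it at a DFT level.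

The first thing to know is where H5 sits in the four-membered ring of reacting atoms. The optimised saddle point has C5-H5 at 1.84 Å at the transition state and N7-H5 at 1.09 Å. On that nitrogen-hydrogen distance, the forecast of 1.25 Å for N7-H5 was 0.16 Å too long.

Next, how stretched is the bond to the leaving nitrogen, and how close are the two carbons? The same geometry shows C2-C5 at 2.37 Å and C2-N7 at 1.53 Å. The forecast of 1.68 Å for C2-N7 was 0.15 Å too long, which counts as a hit.

Lengths alone do not say how much of each change is done; bond orders do. For the hydrogen: C5-H5 stands at 82% of its change in bond order, and N7-H5 stands at 70% of its change in bond order. For the heavy atoms: C2-C5 stands at 25% of its change in bond order, and C2-N7 stands at 27% of its change in bond order. Set side by side, at the transition state, C5-H5 is further along than C2-C5, and N7-H5 is further along than C2-N7 at the transition state. The four changes are therefore less evenly advanced than the forecaster assumed. What does the mean come to? On average the four forming and breaking bonds stand at 51% of their change in bond order at the transition state. As to where that puts the saddle point, the blind forecast that the transition state would be central holds: the transition state is central.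

The energies remain. Between the two sides the calculation finds a reaction energy of 2.3 kcal/mol. For the back reaction there is a reverse barrier above the separate products that comes to 69.9 kcal/mol. In the forward direction the saddle point stands as a 72.2 kcal/mol barrier above the separate reactants, and the blind forecast of 84.0 kcal/mol for the barrier was 11.8 kcal/mol too high.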